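The reaction as drawn, `C/[N:3]=[CH:6]/[CH:7]=[C:1](/C(F)(F)F)[O:8][SiH:2](C)C>>C[N:3](/[CH:6]=[CH:7]\[C:1](C(F)(F)F)=[O:8])[SiH:2](C)C`, starts from a molecule in which a dimethylsilyl group sits on O8 and a methyl group sits on N3. As drawn, from left to right, this step is a 1,5-shift of a silyl group from oxygen to nitrogen. Si2 carries one hydrogen and two methyl groups in addition to its bond to O8. O8 is attached to C1, which also bears a trifluoromethyl group and a double bond to C7. C7 and C6 each carry one hydrogen and are joined by a single bond, and C6 has a double bond to N3, the nitrogen of an imine. The reactant is an open chain that holds a silyl enol ether and an imine, with O8 and N3 at its two ends. The connection from O8 to N3 along this chain runs through C1, C7 and C6, and Si2 is the atom that changes its partner. In this step the O8-Si2 bond breaks and the N3-Si2 bond forms. C1-O8 rises to a double bond, C7-C1 drops to a single bond, C6-C7 rises to a double bond, and N3-C6 drops to a single bond. What is new in the product is a ketone at C1 and a nitrogen N3 with three single bonds, to the methyl group, to C6 and to Si2. The two barriers are taken from the reactant at its lowest located minimum; one level serves throughout, B3LYP-D3(BJ)/def2-SVP, for geometries and harmonic frequencies too; free energies are for an ideal gas at 1 atm, 298.15 K; in this class one molecule passes through the saddle point. A free energy of activation holds more than the electronic barrier: the changes in zero-point energy and thermal enthalpy, and the entropy change times minus the temperature. In electronic energy the barrier is 4.6 kcal/mol, in free energy 6.6 kcal/mol: this step's correction comes to +2.0 kcal/mol. Counted over 65 of the class's steps, the correction has a median of +2.3 kcal/mol; the middle four fifths reach from +1.5 kcal/mol to +3.5 kcal/mol; the step told here lies inside that range. Adding 2.3 kcal/mol to the electronic barrier of each of these steps gave the one in free energy to within 1.2 kcal/mol in at least four cases in five: the margin to keep. Here: 6.9 kcal/mol by the sum, 6.6 kcal/mol by the calculation: 0.3 kcal/mol apart, inside the margin.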